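Student: How far does the barrier of this rearrangement move when I change the level of theory?

Tutor: Begin with the bonds, taken from the labelled reaction `C[C:3](N[N:2](C)[CH:8]=O)=[O:1]>>C[C:3]1([O:1][CH:8]=O)N[N:2]1C`. N2-C3 forms and C8-O1 forms, while N2-C8 breaks. The carbonyl bond C3-O1 drops to a single bond. In words: in the reactant `C[C:3](=[O:1])N[N:2](C)[CH:8]=O` the formyl carbon C8 is attached to the methylated nitrogen N2, and the acetyl carbon C3 carries the carbonyl oxygen O1. In the product `C[N:2]1N[C:3]1(C)[O:1][CH:8]=O` the formyl group hangs on O1, and N2 is joined to C3. C3 was already linked to the other nitrogen, which is itself bonded to N2, so a ring of three atoms has closed in the product. At the saddle point the reacting atoms N2, C3, O1 and C8 form a ring of four atoms.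

The structures of the saddle point and of the minima on both sides were optimised at B3LYP-D3(BJ)/def2-SVP. Every other level is a single point on those same structures. That leaves your question in three parts. What happens to the barrier when the dispersion term is left out? What happens on going to the second level with its other basis set? What happens on going to the third?

Before any energy, a word on the convention: unless something else is named, an energy here is an electronic energy at B3LYP-D3(BJ)/def2-SVP in the gas phase, and a barrier is counted from the minimum at the reactant end of the path.

Now the shifts, one level after another. For the nearest relative of the geometry's own level, in electronic energy in the gas phase, the change from B3LYP-D3(BJ)/def2-SVP to B3LYP/def2-SVP//B3LYP-D3(BJ)/def2-SVP moves the barrier, counted from the minimum at the reactant end of the path, by 0.1 kcal/mol, which counts as about the same. Next in line, in electronic energy in the gas phase, the change from B3LYP-D3(BJ)/def2-SVP to M06-2X/def2-TZVP//B3LYP-D3(BJ)/def2-SVP lowers the barrier, counted from the minimum at the reactant end of the path, by 6.0 kcal/mol. For the remaining level, in electronic energy in the gas phase, the change from B3LYP-D3(BJ)/def2-SVP to ωB97M-V/def2-TZVP//B3LYP-D3(BJ)/def2-SVP lowers the barrier, counted from the minimum at the reactant end of the path, by 5.9 kcal/mol.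

With the shifts in hand you can look at the barriers themselves, in the same order. The starting value is a barrier in electronic energy above the minimum at the reactant end of the path at B3LYP-D3(BJ)/def2-SVP in the gas phase that comes to 71.3 kcal/mol. The calculation then gives a barrier in electronic energy above the minimum at the reactant end of the path at B3LYP/def2-SVP//B3LYP-D3(BJ)/def2-SVP in the gas phase that comes to 71.4 kcal/mol. The next single point yields a barrier in electronic energy above the minimum at the reactant end of the path at M06-2X/def2-TZVP//B3LYP-D3(BJ)/def2-SVP in the gas phase that comes to 65.3 kcal/mol. The series of barriers closes with a barrier in electronic energy above the minimum at the reactant end of the path at ωB97M-V/def2-TZVP//B3LYP-D3(BJ)/def2-SVP in the gas phase that comes to 65.4 kcal/mol.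

The reaction energies deserve the same walk, since a paper quotes them at some level as well. At the geometry's own level the step has a reaction energy of 39.3 kcal/mol in electronic energy between the minima at the two ends of the path at B3LYP-D3(BJ)/def2-SVP in the gas phase. Then comes a reaction energy of 39.1 kcal/mol in electronic energy between the minima at the two ends of the path at B3LYP/def2-SVP//B3LYP-D3(BJ)/def2-SVP in the gas phase. After that the computed value is a reaction energy of 30.7 kcal/mol in electronic energy between the minima at the two ends of the path at M06-2X/def2-TZVP//B3LYP-D3(BJ)/def2-SVP in the gas phase. The fourth entry is a reaction energy of 32.3 kcal/mol in electronic energy between the minima at the two ends of the path at ωB97M-V/def2-TZVP//B3LYP-D3(BJ)/def2-SVP in the gas phase.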